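The question is where the transition state of `C[Si](C)(C)O[C:6]1=[C:7](C)[CH2:1][S@@:2](=O)[O:5][CH2:8]1>>C[Si](C)(C)O[C:6]([C:7](C)=[CH2:1])=[CH2:8].O=[S:2]=[O:5]` lies on the path and how high its barrier is.

C1-S2 and C8-O5 have to break, and the drawing asks for no new link between atoms that now stand apart. Both bonds belong to the six-membered ring, which runs from C6 through C7, C1, S2, O5 and C8 back to C6. C6 and C7 share the ring's double bond. C6 bears the trimethylsilyloxy group, C7 bears a methyl group, and S2 carries a second oxygen outside the ring. C1 and C8 are methylene carbons. C1 is bonded to S2 and C8 to O5, and S2 and O5 are bonded to each other, so these two atoms go off as one unit. In the drawn products, C1-C7 rises to a double bond, C6-C8 rises to a double bond, C7-C6 drops to a single bond and O5-S2 rises to a double bond. The four carbons C1, C7, C6 and C8 make up the diene, with the silyloxy group still on C6 and the methyl group still on C7. S2 leaves with both its oxygens as sulfur dioxide.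

The step drawn here, read from left to right, is a retro-hetero-Diels-Alder loss of sulfur dioxide from a sultine to a diene.

The drawing leaves three things open: where on the path the transition state lies, how high the barrier stands, and how far the two breaking bonds have changed there. For the numbers, energies are given in electronic energy at B3LYP-D3(BJ)/def2-SVP in the gas phase, unless something else is named, and a barrier is counted from the minimum at the reactant end of the path. For the bonds, by bond order is meant the Wiberg bond order in the IAO basis, by charge the IAO charge.

Where does the transition state lie? The transition state lies at 40% of the stretch of the path in which the bonds change.

The bonds to watch there are C1-S2 and C8-O5. 40% into the stretch of the path in which the bonds change, the electronic energy at B3LYP-D3(BJ)/def2-SVP in the gas phase stands at 16.8 kcal/mol above the minimum at the reactant end of the path; C1-S2 is 2.19 Å long (bond order 0.47), C8-O5 is 2.00 Å long (0.39).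

How high is the barrier? The calculation arrives at a barrier of 16.8 kcal/mol in electronic energy above the minimum at the reactant end of the path at B3LYP-D3(BJ)/def2-SVP in the gas phase. Beside it stands a barrier of 22.0 kcal/mol in electronic energy above the minimum at the reactant end of the path at ωB97M-V/def2-TZVP//B3LYP-D3(BJ)/def2-SVP in the gas phase.

How far have the two breaking bonds changed at the transition state? The two breaking bonds have made 53% of their change in bond order at the transition state, on average: by that measure (under 40% early, over 60% late) it is central; where it lies on the way, in per cent of the stretch, is another measure.

Along the path the bonds change in one stage.

The atoms to read at the next stop are again C1 and S2, C8 and O5, the ones that join the four carbons to the departing unit. 96% into the stretch of the path in which the bonds change, the electronic energy at B3LYP-D3(BJ)/def2-SVP in the gas phase stands at 7.9 kcal/mol above the minimum at the reactant end of the path; C1-S2 is 2.63 Å long (bond order 0.14), C8-O5 is 2.62 Å long (0.06).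

Note that the point at 96% of that stretch is not the path's end: its energy stands 2.0 kcal/mol above the minimum at the product end of the path. For the whole step the calculation gives a 5.9 kcal/mol reaction energy in electronic energy between the minima at the two ends of the path at B3LYP-D3(BJ)/def2-SVP in the gas phase.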